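The question: for the step `[CH:6]1C[C@@](c2ccc(cc2)Cl)(O)[C@@H](c2ccc(cc2)Cl)O1.[CH:1](C#N)=[CH2:5]>>c1c(ccc(c1)[C@H]1O[C@@H:6](C[C@@]1(c1ccc(cc1)Cl)O)[CH2:5][CH:1]C#N)Cl`, which bonds change, how long are they at the transition state, and how high does the barrier lie?

The ring of the substrate has five members, one of them oxygen. C6, the radical carbon, carries one hydrogen and is bonded to the ring oxygen and to a ring methylene group. The ring oxygen joins C6 to a ring carbon that bears one hydrogen and a chlorophenyl group. The methylene group joins it to a ring carbon that bears a hydroxy group and a second chlorophenyl group. In the acrylonitrile, C5 is the methylene end of the alkene, and C1 bears one hydrogen and the cyano group.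

As drawn, the step is an attack of a carbon radical on an alkene that bears an acceptor group.

As drawn, C6-C5 forms and C5-C1 drops to a single bond. In the product, C1 is the radical carbon, next to the cyano group.

How long is the new bond at the transition state, and how much has C5-C1 stretched there? The geometry gives C6-C5 of length 2.32 Å in the transition structure and C6-C5 at 1.52 Å in the path's last minimum. The other bond, C5-C1, appears as C5-C1 at 1.33 Å at the path's reactant end, C5-C1 at 1.36 Å in the transition state and C5-C1 at 1.49 Å at the path's product end.

How high does the barrier lie, and where does the step end? For the energies, the zero is the complex of the two partners, with gas-phase electronic energy. Both energies and geometries come from a neural network potential named OrbMol v2. The calculation assigns this step a barrier of 4.3 kcal/mol. The two sides of the step are separated by a reaction energy of -25.3 kcal/mol, from the first minimum to the last. One conformer and arrangement of the partners was followed, and a lower one may exist. The potential stands in for ωB97M-V in def2-TZVPD.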